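On seeing `C[C:7](C)=[C:6]=O.FC[C:4]#[CH:8]>>C[C:7]1(C)[C:6](=O)[CH:8]=[C:4]1CF`, the forecaster thought of the oxygen-bearing carbon C6 as the electrophilic end of its molecule. As drawn, from left to right, this step is a [2+2] cycloaddition of a ketene with an alkyne to a cyclobutenone. Partner A is `C[C:7](C)=[C:6]=O`, which bears C6 and C7, and partner B is `[CH:8]#[C:4]CF`, which bears C4 and C8. In the drawing, C6 carries the oxygen atom and C7 carries two methyl groups, while C4 carries the fluoromethyl group and C8 carries a hydrogen. Two bonds form, C7-C4 and C6-C8. The product is drawn with a four-membered ring.

The forecaster reasoned that C8 would be the more accessible and more nucleophilic end of the triple bond. It reasoned that the contact between C8 and C6 should therefore be the shorter one at the transition state. The forecaster expected C6-C8 to be close to a stretched single bond. The forecaster expected C7-C4 to remain long because it would join two substituted carbons. The forecaster thought that bond would also need partner A to twist until its in-plane orbitals reached partner B, but it mistook the orbitals: C7 bonds through the p orbital perpendicular to the ketene's plane. The forecaster judged the triple bond of partner B to be stiff and a poorer partner for a ketene than an alkene would be. It expected the two methyl groups on C7 to resist the approach of C4 with its fluoromethyl arm. The forecaster inferred its figure for the barrier from these two points. It expected partner A to bend strongly while partner B should distort only slightly. The forecaster concluded that this contrast and the contrast between the two contacts would put the transition state at a central position on the path.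

Now the height of the climb. The energies of this path rest on one convention: the level is ωB97M-V/def2-TZVP//B3LYP-D3(BJ)/def2-SVP in the gas phase and the energies are given in electronic energy, unless something else is named; a barrier is counted from the separated molecules. The height can be put to five methods on one set of structures. Keeping the structures of the saddle point and of the minima on both sides as B3LYP-D3(BJ)/def2-SVP gave them, the barrier in electronic energy above the separated molecules in the gas phase is 20.2 kcal/mol at B3LYP-D3(BJ)/def2-SVP, 18.3 kcal/mol at B3LYP-D3(BJ)/6-31G(d), 23.4 kcal/mol at B3LYP-D3(BJ)/def2-TZVP, 26.6 kcal/mol at ωB97X-D/6-311+G(d,p) and 28.3 kcal/mol at ωB97M-V/def2-TZVP. The blind forecast of 31.0 kcal/mol for the barrier in electronic energy above the separated molecules at ωB97M-V/def2-TZVP//B3LYP-D3(BJ)/def2-SVP in the gas phase came out 2.7 kcal/mol too high. The other end of the path comes with a reaction energy of -46.5 kcal/mol in electronic energy between the separate, relaxed molecules of the two sides at ωB97M-V/def2-TZVP//B3LYP-D3(BJ)/def2-SVP in the gas phase.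

Next, the climb can be taken apart into the distortion of each partner and the interaction between them: the 27.2 kcal/mol of electronic energy to distort partner A, the 7.0 kcal/mol of electronic energy to distort partner B and the electronic interaction energy of -14.0 kcal/mol between them add up to the barrier of 20.2 kcal/mol in electronic energy above the separated molecules at B3LYP-D3(BJ)/def2-SVP in the gas phase. Two continuum treatments of the surroundings come next. Going from the gas phase to the SMD (solvation model based on density) continuum model of acetonitrile at B3LYP-D3(BJ)/def2-SVP, in electronic energy, lowers the barrier, counted from the separated molecules, by 2.8 kcal/mol. Going from the gas phase to the SMD (solvation model based on density) continuum model of toluene at B3LYP-D3(BJ)/def2-SVP, in electronic energy, lowers the barrier, counted from the separated molecules, by 1.8 kcal/mol. The frontier orbitals of the separated partners offer two pairings. The gap from the HOMO of partner A to the LUMO of partner B at B3LYP-D3(BJ)/def2-SVP, 6.0 eV, is smaller than the gap from the HOMO of partner B to the LUMO of partner A at B3LYP-D3(BJ)/def2-SVP, 6.9 eV.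

Now the transition state itself, beginning with the contact between the two substituted carbons. The optimised structure has C7-C4 at 2.88 Å at the transition state. The forecast of 2.75 Å for C7-C4 came out 0.13 Å too short, which counts as a hit. For the other forming bond, the optimised structure has C6-C8 at 1.73 Å. The forecast of 1.90 Å for C6-C8 came out 0.17 Å too long. At the other end of the path, the ring of the product has C7-C4 at 1.54 Å at the product end of the path and C6-C8 at 1.49 Å.

Lengths give one measure of these contacts and bond orders give another; the charges are IAO charges and the bond orders are of Wiberg's kind, in the IAO basis, at B3LYP-D3(BJ)/def2-SVP. The two forming bonds stand at a bond order of 0.16 for C7-C4 at the transition state and a bond order of 0.57 for C6-C8. The bonds already present between C7 and C6 and between C8 and C4 show a bond order of 1.45 for C7-C6 and a bond order of 2.28 for C8-C4. Between the two molecules, partner A has taken up 0.18 e of charge at the transition state, and partner B has given up 0.18 e of charge at the transition state. C7-C4 has made 17% of its change in bond order at the transition state, and C6-C8 has made 55% of its change in bond order. The structure has a synchronicity of 0.47 at the transition state. On average the two forming bonds stand at 36% of their change in bond order at the transition state. The blind forecast that the transition state would be central does not hold: this is an early transition state.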